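A: Start with what is drawn. The reactant is `C/[C:6](N[CH:9](C)O)=[N:8]\[CH3:3]`. C6 carries a methyl group, a double bond to N8 and a single bond to a nitrogen that bears one hydrogen. That same nitrogen is bonded to C9. C9 carries a methyl group, a hydroxy group and the hydrogen H9. N8 carries the methyl carbon C3, and H3 is one of the hydrogens on C3.

B: And the products?

A: `C[C:6]1([N:8]=[CH2:3])N[C:9]1(C)O` and `[H][H]`. C9-C6 forms, and with the nitrogen that bridges these two carbons it closes a ring of three atoms. C9-H9 breaks. C3-H3 breaks. H9-H3 forms, which gives the dihydrogen. In the drawing C6-N8 drops to a single bond. C3-N8 rises to a double bond.

B: So the two hydrogens leave from carbons that are not neighbours. How do the reacting atoms connect at the saddle point?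

A: They form a ring of six atoms: H9, C9, C6, N8, C3 and H3.

B: What would one expect from the structures alone?

A: The forecaster reasoned that the hydroxy group and the amino nitrogen on C9 should make the bond from C9 to H9 the weaker and the more hydride-like one. It expected that bond to loosen first, with H9 drifting toward H3 only afterwards. The forecaster pictured a path in two parts: hydride departure with ring closure, then proton loss from C3 with formation of the imine. It thought that both bonds to hydrogen would have to be almost gone by the saddle point, so the transition state should come late. The forecaster argued that the small ring, the lost conjugation and the pairing of hydrogens from distant carbons should all add to the cost, and it expected a very costly step.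

B: Then conventions before any number.

A: Two of them. Throughout, by bond order is meant the Wiberg bond order in the IAO basis. For the energies, what follows is electronic energy at B3LYP-D3(BJ)/def2-SVP in the gas phase wherever nothing else is named, with each barrier counted from the minimum at the reactant end of the path.

B: Where do the four bonds stand at the start of the stretch in which they change? I would look at the distance between the two hydrogens and at the gap between C9 and C6.

A: In the calculation, 2% into the stretch of the path in which the bonds change, the electronic energy at B3LYP-D3(BJ)/def2-SVP in the gas phase stands at 52.9 kcal/mol above the minimum at the reactant end of the path; H9-H3 is 1.73 Å long (bond order 0.02), C9-C6 is 1.99 Å long (0.09), C9-H9 is 1.11 Å long (0.86), C3-H3 is 1.12 Å long (0.92).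

B: Next I want the top. Where does it lie?

A: On the computed path, the transition state lies at 38% of the stretch of the path in which the bonds change. As to its character, the blind forecast that the transition state would be late does not hold: judged by how far the bond changes have come, the transition state is central.

B: How do the two bonds to hydrogen compare there?

A: C9-H9 and C3-H3 are about equally far along at the transition state. Over the whole path, along the path C9-H9 and C3-H3 change together.

B: And the bond from C9 to H9 against the bond between the hydrogens?

A: On the sequence of those two, the blind forecast that C9-H9 would change before H9-H3 along the path does not hold: along the path C9-H9 and H9-H3 change together.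

B: Does the ring bond keep pace at the top?

A: At the transition state, C9-H9 is further along than C9-C6.

B: Now a point beyond the saddle. What to look at there is how the dihydrogen and the ring bond stand.

A: The optimised path has this: 49% into the stretch of the path in which the bonds change, the electronic energy at B3LYP-D3(BJ)/def2-SVP in the gas phase stands at 92.1 kcal/mol above the minimum at the reactant end of the path; H9-H3 is 0.86 Å long (bond order 0.71), C9-C6 is 1.88 Å long (0.48), C9-H9 is 1.74 Å long (0.19), C3-H3 is 1.74 Å long (0.21).

B: Is there any division of the path into parts?

A: The blind forecast that the path would run in two stages does not hold: the path runs in one stage.

B: That leaves the height of the climb.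

A: The path's own top corresponds to a barrier in electronic energy above the minimum at the reactant end of the path at B3LYP-D3(BJ)/def2-SVP in the gas phase that comes to 94.4 kcal/mol. A single-point energy on the same geometries yields a barrier in electronic energy above the minimum at the reactant end of the path at ωB97M-V/def2-TZVP//B3LYP-D3(BJ)/def2-SVP in the gas phase that comes to 98.9 kcal/mol.

B: And the number put forward beforehand?

A: For the height, the blind forecast of 96.0 kcal/mol for the barrier in electronic energy above the minimum at the reactant end of the path at B3LYP-D3(BJ)/def2-SVP in the gas phase lies 1.6 kcal/mol over the calculated value and counts as a hit.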